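Which molecules stand on the two sides of `CCC[C:7]1([N+:6](=[O:3])[O-:5])CCCC[CH2:1]1>>CCC[C:7]1=[CH:1]CCCC1.[N:6](=[O:3])[OH:5]`, and which bonds between its named atoms are new or gone? On the left, C7 carries the nitro group, whose nitrogen N6 bears a formal positive charge and is bonded to O3 and to O5, the oxygen with the formal negative charge. C7 also carries a propyl chain and bears no hydrogen. Its ring neighbour C1 is a methylene carbon, and H1 is one of the two hydrogens there. The step drawn here, read from left to right, is a five-centre loss of nitrous acid from a nitroalkane. The reactant's ring is six-membered and all carbon. On the right stand two separate neutral molecules. One is a cyclohexene with the propyl chain on an alkene carbon. In it the C1-C7 bond rises to a double bond, and C1 bears one hydrogen. The other is nitrous acid, in which N6 is double-bonded to O3 and single-bonded to O5, with no formal charge on any atom. Two bonds are gone, C7-N6 and H1-C1, and one is new, H1-O5.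

Electronic energies in the gas phase are used throughout; the two levels differ in how the energy is computed, not in the structures: the geometries are those of B3LYP-D3(BJ)/def2-SVP; by reaction energy is meant the difference between the separate, relaxed molecules of the two sides. From B3LYP-D3(BJ)/def2-SVP to ωB97M-V/def2-TZVP this step's reaction energy goes from 26.8 kcal/mol to 21.1 kcal/mol: the reaction energy shifts by -5.7 kcal/mol. In this class, with 94 steps counted, the shift has its median at -5.3 kcal/mol; -6.1 kcal/mol to -4.4 kcal/mol holds eight of ten; this step is not among those counted; it lies inside that span. With a further step of this class in hand, take 5.3 kcal/mol off its reaction energy at B3LYP-D3(BJ)/def2-SVP to estimate the one at ωB97M-V/def2-TZVP; 0.9 kcal/mol is the margin, as far as that span reaches from the median; the margin tells how well the one level can stand in for the other in this class, not how accurate either is. Worked on this step, 26.8 kcal/mol less 5.3 kcal/mol makes 21.5 kcal/mol; the value computed at ωB97M-V/def2-TZVP is 21.1 kcal/mol, 0.4 kcal/mol away, inside the margin; taken over unchanged, the value at B3LYP-D3(BJ)/def2-SVP would lie 5.7 kcal/mol from the one at ωB97M-V/def2-TZVP.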